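The forecaster's first thought went to the polarity of the two molecules in `O=Cc1ccc([C:5]#[N+:1][S-:8])cc1.CO[CH:6]=[CH2:7]>>CO[C@@H:6]1[S:8][N:1]=[C:5](c2ccc(C=O)cc2)[CH2:7]1`. The step drawn here, read from left to right, is a 1,3-dipolar cycloaddition of a nitrile sulfide to an alkene. Partner A is `O=Cc1ccc([C:5]#[N+:1][S-:8])cc1`, which bears N1, C5 and S8, and partner B is `[CH2:7]=[CH:6]OC`, which bears C6 and C7. In partner A, C5 is triply bonded to N1, N1 carries S8, and the aryl ring on C5 bears an aldehyde in the para position. In partner B, C6 carries the methoxy group and C7 is the methylene end. Two bonds form, C5-C7 and S8-C6, and the product ring runs through S8, N1, C5, C7 and C6.

The forecaster reasoned that the methoxy group would push density onto C7. It reasoned that the aryl group with its aldehyde would draw density away and leave C5 as the electrophilic end. The pairing of C7 with C5 should then carry the step, and the forecaster expected the sulfur end to close onto C6. The forecaster argued that an atom as large as sulfur would form long bonds. The forecaster expected C5-C7 to be the tighter contact at the transition state, and it expected S8-C6 to stay long. The forecaster judged the dipole to be fragile and the ring closure to be strongly exothermic, so it concluded that the transition state should come early. The forecaster assumed that a barrier counted from the complex would include the cost of organizing the two partners.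

Each of those items needs a number, and the numbers need a structure to belong to. Does one saddle point join the two ends of the reaction? The path runs in one stage, and the optimised structure has a single imaginary frequency of 287i cm-1.

The next thing to establish is the distance between the atoms that must bond. How long is C5-C7 at this point? The calculation has C5-C7 at 2.24 Å at the transition state, and the forecast of 2.20 Å for C5-C7 is 0.04 Å shorter than the calculated value and counts as a hit. For scale, the ring carries C5-C7 at 1.52 Å at the product end of the path.

And the contact at the sulfur end? The same structure shows S8-C6 at 3.03 Å at the transition state. The forecast of 2.65 Å for S8-C6 is 0.38 Å shorter than the calculated value. Beside it stands S8-C6 at 1.88 Å at the product end of the path.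

A length is one thing and a bond order another, and what a distance means in bonding needs a second measure. Charges are IAO charges and bond orders are Wiberg bond orders in the IAO basis, at B3LYP-D3(BJ)/def2-SVP. The saddle point carries a bond order of 0.28 for C5-C7 at the transition state and a bond order of 0.16 for S8-C6. What of the old multiple bonds, C5-N1 and C7-C6? Here the structure has a bond order of 2.12 for C5-N1 and a bond order of 1.59 for C7-C6. Measured against the whole change, C5-C7 stands at 28% of its change in bond order, and S8-C6 stands at 17% of its change in bond order.

The motion across the saddle point is a separate question. In the imaginary mode, C5-C7 makes up 83% of the stretching of the two forming bonds in the imaginary mode, and S8-C6 makes up 17% of the stretching of the two forming bonds in the imaginary mode. Along the path S8-C6 lags behind C5-C7.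

Where on the path, then, does this structure stand? The two forming bonds have made 23% of their change in bond order on average at the transition state. The blind forecast that the transition state would be early holds: the transition state is early.

How much charge has passed between the partners at this point? Partner A has taken up 0.10 e of charge at the transition state, and partner B has given up 0.10 e of charge at the transition state.

That leaves the energies, and their terms must be fixed before any of them is read. The level is ωB97M-V/def2-TZVP//B3LYP-D3(BJ)/def2-SVP in the gas phase and the energies are given in free energy (harmonic, 1 atm), unless something else is named; a barrier is counted from the complex of the two partners. What does it cost to bend each molecule into its shape at the saddle point? Partner A needs 12.5 kcal/mol of electronic energy to distort partner A into its transition-state shape at B3LYP-D3(BJ)/def2-SVP in the gas phase. Partner B needs 5.9 kcal/mol of electronic energy to distort partner B into its transition-state shape at B3LYP-D3(BJ)/def2-SVP in the gas phase. Against these costs stands an electronic interaction energy of -15.2 kcal/mol between the two distorted partners at the transition state at B3LYP-D3(BJ)/def2-SVP in the gas phase.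

Where does the path end? The calculation places its end at a reaction energy of -39.6 kcal/mol in free energy (harmonic, 1 atm) between the minima at the two ends of the path at ωB97M-V/def2-TZVP//B3LYP-D3(BJ)/def2-SVP in the gas phase.

Only the height of the pass is still open. One measure of it is a barrier of 3.3 kcal/mol in electronic energy above the separated molecules at B3LYP-D3(BJ)/def2-SVP in the gas phase. The measure to test is a barrier of 16.4 kcal/mol in free energy (harmonic, 1 atm) above the complex of the two partners at ωB97M-V/def2-TZVP//B3LYP-D3(BJ)/def2-SVP in the gas phase. The blind forecast of 17.0 kcal/mol for the barrier in free energy (harmonic, 1 atm) above the complex of the two partners at ωB97M-V/def2-TZVP//B3LYP-D3(BJ)/def2-SVP in the gas phase lies 0.6 kcal/mol over the calculated value and counts as a hit.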